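`COC(=O)[C:8]1=[C:3](c2cccnc2)[C@@H:4]2O[C@H:1]1[CH:5]=[CH:9]2`

Student: When this bridged ring compound comes apart, which bonds go, and how high is the climb?

Tutor: No bond has to be made between unbonded atoms, and two bonds have to break, C4-C3 and C1-C8. The reaction as drawn is `COC(=O)[C:8]1=[C:3](c2cccnc2)[C@@H:4]2O[C@H:1]1[CH:5]=[CH:9]2>>COC(=O)[C:8]#[C:3]c1cccnc1.o1[cH:4][cH:9][cH:5][cH:1]1`. As drawn, from left to right, this step is a retro-Diels-Alder loss of an alkyne from a 7-oxanorbornadiene to a furan.

Read the labels off the reactant with me. C4 and C1 are the two bridgeheads, and each carries one hydrogen. Three links run between them: the oxygen, the pair C3 and C8, and the pair C9 and C5. C4 is bonded to C3, C9 and the oxygen; C1 is bonded to C8, C5 and the oxygen. The carbons alone make a six-membered ring, C1, C8, C3, C4, C9, C5, with the oxygen bridging it. C3 carries the pyridine ring, C8 carries the ester group, and C8-C3 is drawn as a double bond. C9-C5 is drawn as a double bond too.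

Now the products. In the furan, the oxygen still holds C4 and C1, and these atoms with C9 and C5 make up a five-membered ring. C4-C9 and C5-C1 gain double-bond character there, and C9-C5 drops to a single bond. The alkyne keeps C3 and C8, with C8-C3 a triple bond between the pyridine ring and the ester group.

Two conventions will carry us along the path. For the energies, barriers are counted from the minimum at the reactant end of the path; unless something else is named they are given in electronic energy, in the gas phase, at B3LYP-D3(BJ)/def2-SVP. For the bonds, by bond order is meant the Wiberg bond order in the IAO basis, by charge the IAO charge.

Now walk along the path and look at C4-C3 and C1-C8. At 26% of the stretch of the path in which the bonds change the electronic energy at B3LYP-D3(BJ)/def2-SVP in the gas phase is 28.0 kcal/mol above the minimum at the reactant end of the path, with C4-C3 at 2.10 Å (bond order 0.60), C1-C8 at 1.81 Å (0.73).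

Where does the transition state lie? The transition state lies at 46% of the stretch of the path in which the bonds change.

How far have the bond changes come there? Judged by how far the bond changes have come, the transition state is late.

How high does it stand? The calculation gives a barrier in electronic energy above the minimum at the reactant end of the path at B3LYP-D3(BJ)/def2-SVP in the gas phase that comes to 35.6 kcal/mol. Beside it stands a barrier in electronic energy above the minimum at the reactant end of the path at ωB97M-V/def2-TZVP//B3LYP-D3(BJ)/def2-SVP in the gas phase that comes to 41.5 kcal/mol.

In how many stages does the path run? The path runs in one stage.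

Do the two breaking bonds change together or one after the other? C4-C3 is half changed at 34% of the stretch of the path in which the bonds change, and C1-C8 is half changed at 41% of that stretch.

Past the saddle point, look again at C4-C3 and C1-C8. At 99% of the stretch of the path in which the bonds change the electronic energy at B3LYP-D3(BJ)/def2-SVP in the gas phase is 26.2 kcal/mol above the minimum at the reactant end of the path, with C4-C3 at 2.85 Å (bond order 0.04), C1-C8 at 2.69 Å (0.05). The point at 99% of that stretch is not the path's end: its energy stands 13.5 kcal/mol above the minimum at the product end of the path. The step as a whole carries a reaction energy of 12.7 kcal/mol in electronic energy between the minima at the two ends of the path at B3LYP-D3(BJ)/def2-SVP in the gas phase.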